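`CCOC(=O)[C:1]#[N+:3][S-:5].CC(C)(C)[C:7]#[CH:6]`

The ester group sits directly on C1 of the nitrile sulfide `CCOC(=O)[C:1]#[N+:3][S-:5]`, its carbonyl carbon bonded to C1 and its oxygen carrying an ethyl group. C1 is joined to N3, which bears a formal positive charge, and N3 to S5, which bears a formal negative charge. S5 carries no other substituent. In the alkyne `CC(C)(C)[C:7]#[CH:6]`, C7 bears the tert-butyl group and C6 bears a single hydrogen. The reaction as drawn is `CCOC(=O)[C:1]#[N+:3][S-:5].CC(C)(C)[C:7]#[CH:6]>>CCOC(=O)[c:1]1[n:3][s:5][c:7](C(C)(C)C)[cH:6]1`. As drawn, from left to right, this step is a 1,3-dipolar cycloaddition of a nitrile sulfide to an alkyne.

The chain of reacting atoms in the nitrile sulfide runs C1, N3, S5, and its two ends, C1 and S5, are the atoms that take up new bonds; on the alkyne, their partners are C6 and C7. C1-C6 and S5-C7 are the two bonds that form. S5 lands on C7, the carbon with the tert-butyl group, and C1 on C6, the carbon with the hydrogen. C1-N3 and C6-C7, each drawn as a triple bond in the reactants, stand as ring bonds in the drawn product. That product holds a five-membered ring of three carbons, one nitrogen and one sulfur, with the ester group and the tert-butyl group as its two substituents.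

The drawings give neither an energy nor a path; those come from the calculation. What they leave open is the height of the barrier, the place of the transition state on the path, and the manner in which the two new bonds change. Two conventions come in here, ahead of any number. What follows is electronic energy at B3LYP-D3(BJ)/def2-SVP in the gas phase wherever nothing else is named, with each barrier counted from the complex of the two partners. By bond order is meant the Wiberg bond order in the IAO basis.

How high is the transition state above the complex of the two partners? The climb comes out as a 9.1 kcal/mol barrier in electronic energy above the complex of the two partners at B3LYP-D3(BJ)/def2-SVP in the gas phase, set beside a 12.3 kcal/mol barrier in electronic energy above the complex of the two partners at ωB97M-V/def2-TZVP//B3LYP-D3(BJ)/def2-SVP in the gas phase.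

Where along the path does the transition state lie? The transition state lies at 17% of the stretch of the path in which the bonds change, and judged by how far the bond changes have come, the transition state is early.

Do C1-C6 and S5-C7 change together or one after the other? Along the path the bonds change in one stage. C1-C6 reaches half of its change at 33% of the stretch of the path in which the bonds change, and S5-C7 reaches half of its change at 48% of that stretch.

The atoms to look at now are C1 and C6, with S5 and C7 beside them: at 25% of the stretch of the path in which the bonds change the electronic energy at B3LYP-D3(BJ)/def2-SVP in the gas phase is 7.8 kcal/mol above the complex of the two partners, with C1-C6 at 2.05 Å (bond order 0.42), S5-C7 at 3.04 Å (0.25).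

Again C1-C6 and S5-C7 are the bonds to read: at 75% of that stretch the energy is -42.4 kcal/mol, with C1-C6 at 1.49 Å (bond order 1.09), S5-C7 at 2.30 Å (0.85). At 75% of that stretch the path is not yet at its end: the energy there lies 36.8 kcal/mol above the minimum at the product end of the path. The step has a -79.2 kcal/mol reaction energy in electronic energy between the minima at the two ends of the path at B3LYP-D3(BJ)/def2-SVP in the gas phase. B3LYP-D3(BJ)/def2-SVP puts this step's reaction energy too high: on the same geometries ωB97M-V/def2-TZVP gives -88.9 kcal/mol.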